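Start with what sits around the reacting atoms. In the diazo compound `CN(C)C(=O)[CH:9]=[N+:4]=[N-:8]`, C9 bears one hydrogen and the carbonyl carbon of a dimethylamide group; C9 is joined to N4, which carries the formal positive charge, and N4 is joined to the terminal N8, which carries the negative one. The partner is the cyclopropene `C[C:6]1=[CH:1]C1`, a ring of three carbons. Its double bond runs between C1, which has only a hydrogen, and C6, which has a methyl group; both are tied to the same methylene carbon.

The product `CN(C)C(=O)[C@@H:9]1[N:4]=[N:8][C@:6]2(C)C[C@H:1]12` tells which ends meet. C9-C1 forms and N8-C6 forms, so the carbon end of the diazo unit goes to the hydrogen-bearing alkene carbon and the terminal nitrogen goes to the methyl-bearing one. C9-N4 drops to a single bond, and C1-C6 drops to a single bond as well. The formal charges are gone, and the small carbon ring stays in place, now sharing the C1-C6 edge with the new nitrogen-containing ring. At the saddle point the reacting atoms C9, N4, N8, C6 and C1 form a ring of five atoms, with the amide carbonyl group s-trans to the C9-N4 bond. The saddle point and the minima on both sides were optimised at B3LYP-D3(BJ)/def2-SVP in the gas phase; every other level is a single point on those structures.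

A chemist who picks a barrier for this step out of a paper gets a barrier at some level. How far does the number differ among the levels tried on this saddle point? And what does the energy of the whole reaction come to at each of them?

A word on conventions: unless something else is named, an energy here is an electronic energy at B3LYP-D3(BJ)/def2-SVP in the gas phase, and a barrier is counted from the separated molecules.

The shifts come before the barriers themselves. In the calculation, going from B3LYP-D3(BJ)/def2-SVP to B3LYP/def2-SVP//B3LYP-D3(BJ)/def2-SVP, in electronic energy in the gas phase, raises the barrier, counted from the separated molecules, by 8.8 kcal/mol. Next, going from B3LYP-D3(BJ)/def2-SVP to PBE0-D3(BJ)/def2-SVP//B3LYP-D3(BJ)/def2-SVP, in electronic energy in the gas phase, moves the barrier, counted from the separated molecules, by 0.2 kcal/mol, which counts as about the same. Finally, going from B3LYP-D3(BJ)/def2-SVP to ωB97X-D/def2-TZVP//B3LYP-D3(BJ)/def2-SVP, in electronic energy in the gas phase, raises the barrier, counted from the separated molecules, by 7.0 kcal/mol.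

Now the heights. The geometry's own level yields a 10.9 kcal/mol barrier in electronic energy above the separated molecules at B3LYP-D3(BJ)/def2-SVP in the gas phase. The single points give a 19.7 kcal/mol barrier in electronic energy above the separated molecules at B3LYP/def2-SVP//B3LYP-D3(BJ)/def2-SVP in the gas phase. Then there is a 10.7 kcal/mol barrier in electronic energy above the separated molecules at PBE0-D3(BJ)/def2-SVP//B3LYP-D3(BJ)/def2-SVP in the gas phase. The fourth entry is an 18.0 kcal/mol barrier in electronic energy above the separated molecules at ωB97X-D/def2-TZVP//B3LYP-D3(BJ)/def2-SVP in the gas phase.

For the reaction as a whole, the computed values begin with a reaction energy of -53.5 kcal/mol in electronic energy between the separate, relaxed molecules of the two sides at B3LYP-D3(BJ)/def2-SVP in the gas phase. Beside it stands a reaction energy of -46.1 kcal/mol in electronic energy between the separate, relaxed molecules of the two sides at B3LYP/def2-SVP//B3LYP-D3(BJ)/def2-SVP in the gas phase. Then comes a reaction energy of -61.7 kcal/mol in electronic energy between the separate, relaxed molecules of the two sides at PBE0-D3(BJ)/def2-SVP//B3LYP-D3(BJ)/def2-SVP in the gas phase. The series closes with a reaction energy of -55.1 kcal/mol in electronic energy between the separate, relaxed molecules of the two sides at ωB97X-D/def2-TZVP//B3LYP-D3(BJ)/def2-SVP in the gas phase.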